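The bonds to be made in `O=C[C:3]#[N+:6][S-:1].CC(C)(C)C(=O)[CH:9]=[CH2:5]>>CC(C)(C)C(=O)[C@@H:9]1[C:3](C=O)=[N:6][S:1][CH2:5]1` are C3-C9 and S1-C5. No bond has to be broken outright. C3-N6 is drawn triple on the left and double on the right, and C9-C5 drops to a single bond.

Which atoms of each partner take part? In `O=C[C:3]#[N+:6][S-:1]` the formyl group stands on C3, and C3 is triple-bonded to N6. N6 bears a formal positive charge and S1 a formal negative charge, and N6 is the only neighbour of S1. The two ends of this chain are C3 and S1. In `[CH2:5]=[CH:9]C(=O)C(C)(C)C` the double bond joins C9 and C5: C9 bears the ketone carbonyl with its tert-butyl group, and C5 is the methylene end.

Which end meets which? The labels pair C3 with C9 and S1 with C5, so the carbon with the formyl group meets the carbon with the ketone, and sulfur meets the methylene end.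

What comes out? In `CC(C)(C)C(=O)[C@H:9]1[CH2:5][S:1][N:6]=[C:3]1C=O` the atoms C9, C3, N6, S1 and C5 close a ring of five atoms. The formal charges are gone. The link from nitrogen to sulfur is drawn single on both sides. C3 keeps its formyl group and C9 keeps its ketone side chain and one hydrogen, which makes C9 a stereocentre as drawn. The formyl group and the tert-butyl ketone are bonded inside just as they are in the partners. Both new bonds belong to one step, and one saddle point stands between the two partners and the ring.

How high is the barrier to this step?

Energies are electronic, at B3LYP-D3(BJ)/def2-SVP; the barrier is counted from the complex of the two partners; each number in a solvent rests on single points at the gas-phase geometries and is set against the gas phase; 0.5 kcal/mol or less counts as about the same. The calculation finds a barrier of 7.9 kcal/mol in the gas phase.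

In the conductor-like model acetonitrile lowers the barrier by 0.5 kcal/mol and toluene lowers it by 0.2 kcal/mol: both count as about the same as in the gas phase. In SMD acetonitrile leaves the barrier unchanged to the tenth of a kcal/mol and toluene raises it by 0.5 kcal/mol: both count as about the same as in the gas phase. The two continuum models part most for toluene: SMD gives a barrier 0.7 kcal/mol higher than the conductor-like model.

Which atoms of the two structures carry the bond changes?

Charges are IAO charges. The labelled atoms are C3, N6 and S1 of the chain and C9 and C5 of the double bond; C3-C9 and S1-C5 form there, C3-N6 goes from triple to double as drawn, and C9-C5 drops to a single bond. At the transition state the labelled atoms bear 0.21 e more charge, signs aside, than at the reactant end of the path. Of every 100 steps computed alike whose labelled atoms bear over 0.10 e more charge, signs aside, at the transition state, acetonitrile in the conductor-like model lowers the barrier in 64, leaves it about the same in 21 and raises it in 15: this step is one of the 21 with about the same barrier; in SMD acetonitrile leaves this step's barrier about the same.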